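Take the step as drawn, `COC(=O)[C@@:1]12C=[C:6](C(=O)N(C)C)[C@@H:2]([N:10]=[N:5]1)[N:9]=[N:7]2>>COC(=O)[c:1]1c[c:6](C(=O)N(C)C)[cH:2][n:10][n:5]1.[N:9]#[N:7]`, and begin with the groups on and next to the reacting atoms.

As drawn, from left to right, this step is a retro-Diels-Alder loss of dinitrogen from the bicyclic adduct of an azine and an alkyne.

What sits on C1? The methyl ester group, beside bonds to N5, N7 and an unlabelled ring carbon that carries one hydrogen. And on C2? One hydrogen, beside bonds to N9, N10 and C6. Next to C2, you find the dimethylamide group on C6, and C6 is joined by a double bond to that unlabelled carbon. You can read the reactant as a bicycle with C1 and C2 as its bridgeheads and three bridges of two atoms each between them: the two carbons just named, N5 and N10 with a double bond between them, and N7 and N9 with a double bond between them.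

What stands on the product side? Two molecules: a pyridazine, which is a six-membered ring holding two adjacent nitrogens, and dinitrogen. Which bonds are gone? C1-N7 and N9-C2 break, and these are the two links of the N7 and N9 bridge to the bridgeheads. Which bonds are new? You find none between atoms that were apart in the reactant. N7 and N9 leave as dinitrogen, and the N7-N9 double bond rises to a triple bond there. C1, the unlabelled carbon, C6, C2, N10 and N5 make up the ring of the pyridazine. In that ring C1-N5, C2-N10 and C2-C6, each single in the reactant, gain double-bond character, and N10-N5 loses double-bond character.

Each reaction energy is taken between the separate, relaxed molecules of the two sides; both levels are run on one set of geometries, from B3LYP-D3(BJ)/def2-SVP; electronic energies in the gas phase are used throughout. For this step the calculation gives a reaction energy of -59.8 kcal/mol at B3LYP-D3(BJ)/def2-SVP and of -64.1 kcal/mol at B3LYP-D3(BJ)/def2-TZVP, a shift of -4.3 kcal/mol. Over 44 counted steps of this class, the shift has a median of -4.2 kcal/mol, eight of ten from -4.5 kcal/mol to -4.0 kcal/mol; this step, one of those counted, lies inside that span. For a further step of this class, the estimate of the reaction energy at B3LYP-D3(BJ)/def2-TZVP is the value at B3LYP-D3(BJ)/def2-SVP less 4.2 kcal/mol; 0.3 kcal/mol is the margin (how far that span reaches from its median); the margin is on the shift between the two levels alone, not on how accurate either level is. For this step the rule yields -59.8 kcal/mol less 4.2 kcal/mol, that is -64.0 kcal/mol; the value computed at B3LYP-D3(BJ)/def2-TZVP is -64.1 kcal/mol, 0.1 kcal/mol away, inside the margin.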